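Which bonds have to be made and broken can be read from the labelled reaction `COC(=O)[C:2](=[CH2:1])[CH2:5][S@@+:4](C)[CH-:9]C(=O)OC>>COC(=O)[C:2]([CH2:1][C@H:9](C(=O)OC)[S:4]C)=[CH2:5]`. As drawn, from left to right, this step is a [2,3]-sigmatropic rearrangement of an allylic sulfonium or ammonium ylide. The new bond is C1-C9, between the methylene end of the alkene and the ylide carbon; the bond that breaks is C5-S4, between the allylic methylene carbon and sulfur. The reactant is a sulfonium ylide: S4 carries the formal positive charge and has three carbon partners, namely C5, C9 and a methyl group, while C9 carries the formal negative charge, one hydrogen and a methyl ester group. C2 bears a second methyl ester group and is joined to C1 by the double bond and to C5 by a single bond. On the product side, C1-C2 drops to a single bond and C2-C5 rises to a double bond, and C5 is the terminal methylene carbon of the new alkene. C1 is a methylene carbon linking C2 to C9. S4 is a neutral sulfide sulfur between C9 and the methyl group, and both formal charges are gone. The drawing marks C9 as a stereocentre in the product, and S4 as one in the reactant. The geometries come from B3LYP-D3(BJ)/def2-SVP and stay the same at both levels; the energies are electronic, in the gas phase; by reaction energy is meant the difference between the reactant and the product, each at its lowest located minimum. At B3LYP-D3(BJ)/def2-SVP this step's reaction energy is -36.6 kcal/mol; at B3LYP-D3(BJ)/def2-TZVP it is -30.6 kcal/mol: a shift of +6.0 kcal/mol. Among the 67 steps counted for this class, the median shift is +5.5 kcal/mol and eight of ten fall between +1.5 kcal/mol and +6.6 kcal/mol; among those counted, this step lies inside that span. Given a further step of the class, the estimate of the reaction energy at B3LYP-D3(BJ)/def2-TZVP is the value at B3LYP-D3(BJ)/def2-SVP plus 5.5 kcal/mol, usually to within 4.0 kcal/mol, that span's farthest reach from its median; the margin tells how well the one level can stand in for the other in this class, not how accurate either is; 4.0 kcal/mol of margin on a median of 5.5 kcal/mol is more than half: what carries to a further step is the direction of the shift more than its size. On this step: -36.6 kcal/mol plus 5.5 kcal/mol gives -31.1 kcal/mol; the calculation at B3LYP-D3(BJ)/def2-TZVP has -30.6 kcal/mol, a gap of 0.5 kcal/mol, inside the margin; if the 5.5 kcal/mol is left out, the gap comes to 6.0 kcal/mol.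

How often such an estimate holds was counted on some computed cases of the class; for further cases it may hold less often.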